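The forecaster reasoned from the drawing `[Br-:4].C[N+:7](C)(Cc1ccc([N+](=O)[O-])cc1)[CH3:6]>>[Br:4][CH3:6].C[N:7](C)Cc1ccc([N+](=O)[O-])cc1` that Br4 would attack C6 from the side opposite N7. The step drawn here, read from left to right, is a bimolecular nucleophilic substitution at an onium salt by an anion. Partner A is `[Br-:4]`, which bears Br4, and partner B is `C[N+:7](C)([CH3:6])Cc1ccc([N+](=O)[O-])cc1`, which bears C6 and N7. N7 bears three methyl groups and a para-nitrobenzyl group, and C6 is one of those methyl carbons. The benzylic carbon links N7 to a six-membered ring, and the nitro group stands para to it on that ring. Br4-C6 forms and C6-N7 breaks, and N7 leaves as part of a neutral amine.

What should that cost? The forecaster reasoned that a tertiary amine would be a reasonably good leaving group. It thought a carbon-nitrogen bond to an ammonium nitrogen would still be fairly strong. The forecaster argued that the nitro group could help the departure only slightly through the saturated benzylic carbon. It assumed that partner A would be a moderate nucleophile. The forecaster inferred a figure for the barrier above the complex of the two partners.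

And what should the saddle point look like? The forecaster pictured C6 close to planar there. It expected Br4 to be still distant from its final covalent length and C6-N7 to be stretched beyond its equilibrium length. It guessed a length for each of the two bonds, with Br4-C6 the longer. The forecaster judged that breaking the bond to the cationic nitrogen would be the difficult part. The forecaster reasoned that this would be a roughly symmetric methyl transfer, and it concluded that the transition state would be central.

Four items now need numbers: the barrier, each of the two lengths and the position of the saddle point. Before any height can be judged, the shape of the path has to be known. How many stages does it have? The path has a single stage. Which orbitals have to be compared across the two partners? For partner A the calculation places the HOMO of partner A at -6.4 eV at B3LYP-D3(BJ)/ma-def2-SVP (with p functions on hydrogen) and the LUMO of partner A at 0.6 eV at B3LYP-D3(BJ)/ma-def2-SVP (with p functions on hydrogen). For partner B it has the HOMO of partner B at -8.0 eV at B3LYP-D3(BJ)/ma-def2-SVP (with p functions on hydrogen) and the LUMO of partner B at -3.3 eV at B3LYP-D3(BJ)/ma-def2-SVP (with p functions on hydrogen). Across the pair, the gap from the HOMO of partner B to the LUMO of partner A at B3LYP-D3(BJ)/ma-def2-SVP (with p functions on hydrogen), 8.6 eV, is larger than the gap from the HOMO of partner A to the LUMO of partner B at B3LYP-D3(BJ)/ma-def2-SVP (with p functions on hydrogen), 3.1 eV.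

How high is the step? The terms have to be fixed before that can be answered: unless something else is named, an energy here is an electronic energy at ωB97M-V/def2-TZVP on geometries from B3LYP-D3(BJ)/ma-def2-SVP (with p functions on hydrogen) in a conductor-like polarizable continuum model of acetonitrile and a barrier is counted from the complex of the two partners; the geometries were optimised in that medium too. On that footing the step has a 37.1 kcal/mol barrier at ωB97M-V/def2-TZVP//B3LYP-D3(BJ)/ma-def2-SVP (with p functions on hydrogen) in a conductor-like polarizable continuum model of acetonitrile, in electronic energy, above the complex of the two partners. The blind forecast of 27.0 kcal/mol for the barrier in electronic energy above the complex of the two partners at ωB97M-V/def2-TZVP//B3LYP-D3(BJ)/ma-def2-SVP (with p functions on hydrogen) in a conductor-like polarizable continuum model of acetonitrile lies 10.1 kcal/mol under the calculated value. And what separates the two ends? Next comes a 25.6 kcal/mol reaction energy at ωB97M-V/def2-TZVP//B3LYP-D3(BJ)/ma-def2-SVP (with p functions on hydrogen) in a conductor-like polarizable continuum model of acetonitrile, in electronic energy, between the minima at the two ends of the path.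

Where do the atoms stand at the top? The optimised structure has an angle Br4-C6-N7 of 180° at the transition state. On the nitrogen side the path runs from C6-N7 at 1.50 Å at the reactant end of the path to C6-N7 at 2.22 Å at the transition state. The forecast of 2.10 Å for C6-N7 is 0.12 Å shorter than the calculated value and counts as a hit. On the bromine side the reference is Br4-C6 at 1.98 Å at the product end of the path, and the saddle point has Br4-C6 at 2.34 Å at the transition state. The forecast of 2.50 Å for Br4-C6 is 0.16 Å longer than the calculated value.

Distances alone leave two questions open: where does the charge sit, and how much bonding remains? Charges are IAO charges and bond orders are Wiberg bond orders in the IAO basis, at B3LYP-D3(BJ)/ma-def2-SVP (with p functions on hydrogen). The incoming atom carries -0.99 e on Br4 at the reactant end of the path, set beside -0.53 e on Br4 at the transition state. The methyl carbon has -0.29 e on C6 at the reactant end of the path, set beside -0.28 e on C6 at the transition state. The nitrogen has 0.08 e on N7 at the reactant end of the path, set beside -0.13 e on N7 at the transition state. The saddle point carries a Br4-C6 bond order of 0.60 and a C6-N7 bond order of 0.30. How far has each bond come? Br4-C6 stands at 61% of its change in bond order, and C6-N7 stands at 69% of its change in bond order. The two forming and breaking bonds have made 65% of their change in bond order on average. The blind forecast that the transition state would be central does not hold: the saddle point is late.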